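`O=c1o[cH:6][cH:8][cH:3][cH:1]1.C[C:4](CO)=[CH2:9]`

Which bonds change when this pyrone takes up the alkene, and how high is the climb?

Begin with the bonds, and take them slowly. Two bonds have to be made, C1-C4 and C6-C9. None has to be broken outright, yet others change their character: C4-C9 drops to a single bond, C1-C3 and C8-C6 each drop to a single bond, and C3-C8 rises to a double bond. Now write the reaction out, and check each label against the drawing: `O=c1o[cH:6][cH:8][cH:3][cH:1]1.C[C:4](CO)=[CH2:9]>>C[C@@:4]1(CO)[C@@H:1]2C(=O)O[C@@H:6]([CH:8]=[CH:3]2)[CH2:9]1`. The step drawn here, read from left to right, is a Diels-Alder reaction of a 2-pyrone with an alkene.

Read the partners atom by atom. The pyrone is a six-membered ring holding one oxygen. Walk round it from the carbonyl carbon and you meet C1, C3, C8 and C6, and C6 is bonded to the ring oxygen, which leads back to the carbonyl carbon. So C1 and C6 are the two ends of a run of four carbons. The alkene has C4, which carries a methyl group and a hydroxymethyl group, joined by its double bond to C9, a methylene end. C1 takes C4, and C6 takes C9. In the drawn product, the atoms C1, C3, C8, C6, C9 and C4 stand in one closed ring, and the ester group bridges C1 and C6.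

Two words of convention, and then we walk the path. Charges are IAO charges and bond orders are Wiberg bond orders in the IAO basis. Barriers are counted from the complex of the two partners; unless something else is named they are given in electronic energy, in the gas phase, at B3LYP-D3(BJ)/def2-SVP.

Put your eye on C1-C4 and C6-C9: at 2% of the stretch of the path in which the bonds change the electronic energy at B3LYP-D3(BJ)/def2-SVP in the gas phase is 10.5 kcal/mol above the complex of the two partners, with C1-C4 at 2.90 Å (bond order 0.03), C6-C9 at 2.52 Å (0.07).

Where on the way does the transition state lie? The transition state lies at 40% of the stretch of the path in which the bonds change. How high is it? The calculation has a barrier in electronic energy above the complex of the two partners at B3LYP-D3(BJ)/def2-SVP in the gas phase that comes to 23.2 kcal/mol. Beside it stands a barrier in electronic energy above the complex of the two partners at ωB97M-V/def2-TZVP//B3LYP-D3(BJ)/def2-SVP in the gas phase that comes to 26.2 kcal/mol.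

Which of the two new bonds has come further there? C6-C9 is further along than C1-C4 at the transition state. Do the two bonds change together or one after the other? Along the path C6-C9 changes before C1-C4. Along the path the bonds change in one stage. Where does each one reach the midpoint of its change? C6-C9 reaches half of its change at 39% of the stretch of the path in which the bonds change, and C1-C4 reaches half of its change at 60% of that stretch.

Now look again at C1-C4 and C6-C9: at 96% of the stretch of the path in which the bonds change the electronic energy at B3LYP-D3(BJ)/def2-SVP in the gas phase is 6.7 kcal/mol below the complex of the two partners, with C1-C4 at 1.80 Å (bond order 0.81), C6-C9 at 1.55 Å (0.97). At 96% of that stretch the path is not yet at its end: the energy there lies 9.3 kcal/mol above the minimum at the product end of the path. The calculation gives a reaction energy of -16.0 kcal/mol in electronic energy between the minima at the two ends of the path at B3LYP-D3(BJ)/def2-SVP in the gas phase. On the same geometries the more reliable ωB97M-V/def2-TZVP gives this step a reaction energy of -23.0 kcal/mol.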